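`O=[C:3](/[CH:5]=[CH:7]\[N:9]=[CH2:6])[CH2:8]O`

What sits at the reacting atoms as drawn? C3 is a ketone carbon: it bears the carbonyl oxygen, a hydroxymethyl group through C8, and a chain through C5. N9, at the other end of that chain, is the nitrogen of an imine and is doubly bonded to the methylene end C6. The reaction is `O=[C:3](/[CH:5]=[CH:7]\[N:9]=[CH2:6])[CH2:8]O>>O=[C-:3]/[CH:5]=[CH:7]\[N+:9](=[CH2:6])[CH2:8]O`. This step is classed by the bonds that change in it: a carbon-nitrogen bond forms and a carbon-carbon bond breaks; the other members are steps that start from one molecule, taken from two public data sets and computed anew, that share this pattern. The sorting looks at the changing bonds and at which of them share an atom, at nothing beyond in the molecule; the members hold up to 10 non-hydrogen atoms.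

What links the two ends of the change? The chain from C3 to N9 runs through C5 and C7, two carbons joined by a double bond, and it is drawn with C3 and N9 on the same side of that double bond. The reactant is an open chain with no ring, and no atom in it carries a formal charge.

Which bonds are made and lost? C8-C3 breaks and C8-N9 forms: the hydroxymethyl group passes from the ketone carbon to the nitrogen.

What does the product bear? In `[CH2:6]=[N+:9](/[CH:7]=[CH:5]\[C-:3]=O)[CH2:8]O`, N9 has three carbon neighbours, C6, C7 and C8, and a formal positive charge. C3 has two neighbours, the oxygen and C5, and a formal negative charge.

Barriers from the minimum at the reactant end of the path, in electronic energy, in the gas phase, on geometries optimised at B3LYP-D3(BJ)/def2-SVP.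

70.5 kcal/mol at B3LYP/def2-SVP, 69.4 kcal/mol at B3LYP-D3(BJ)/def2-SVP: this step's barrier moves by -1.1 kcal/mol between the two. The 297 steps of its class computed alike show -0.3 kcal/mol in the median for that change, eight of ten between -1.0 kcal/mol and +0.4 kcal/mol: this step lies under the lower end of that span. In the median the class hardly moves, by -0.3 kcal/mol: what matters is the allowance; for a next step of this class computed alike, add the class's median to its barrier at B3LYP/def2-SVP and allow 0.7 kcal/mol either way for the barrier at B3LYP-D3(BJ)/def2-SVP: in the class itself that held for eight of ten or more of the steps. For this step the sum of 70.5 kcal/mol and the median is 70.2 kcal/mol; the barrier at B3LYP-D3(BJ)/def2-SVP is 69.4 kcal/mol, 0.8 kcal/mol away, outside the allowance; without the median the distance is 1.1 kcal/mol. The 297 steps counted include this step. With the geometries unchanged, a better level, ωB97M-V/def2-TZVP, gives this step a barrier of 81.5 kcal/mol.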